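`C[C:1](=[S:5])[O:4][c:6]1cccc(C(=O)C(F)(F)F)c1`

C1 carries a methyl group, a double bond to S5 and a single bond to O4, and O4 links it to C6, a carbon of a benzene ring, in the step drawn as `C[C:1](=[S:5])[O:4][c:6]1cccc(C(=O)C(F)(F)F)c1>>C[C:1]([S:5][c:6]1cccc(C(=O)C(F)(F)F)c1)=[O:4]`. As drawn, from left to right, this step is a 1,3 shift of an aryl group from oxygen to sulfur in O-aryl thiono compounds. Both ring carbons beside C6 bear hydrogen. The ring's one other substituent is a trifluoroacetyl group, attached meta to C6, with one ring carbon lying between its point of attachment and C6. Its ketone carbon bears a double bond to oxygen and a trifluoromethyl group. In the reactant, S5 has C1 as its one bonded neighbour, while O4 has two neighbours, C1 and C6. The chain S5, C1, O4, C6 places two atoms between the sulfur and the ring carbon that it must reach. As drawn, C6-S5 forms and C6-O4 breaks. Within the central unit, O4-C1 rises to a double bond and C1-S5 drops to a single bond. What is new in the product, `C[C:1](=[O:4])[S:5][c:6]1cccc(C(=O)C(F)(F)F)c1`, is sulfur as the link between ring and carbonyl carbon: S5 now bears C1 and C6, C6 bears S5 in the ring, and O4 is a carbonyl oxygen bonded to C1 alone. The geometries come from B3LYP-D3(BJ)/def2-SVP; the barriers, electronic energies in the gas phase, count from the reactant at its lowest located minimum. 45.4 kcal/mol at M06-2X/def2-TZVP, 42.8 kcal/mol at ωB97M-V/def2-TZVP: this step's barrier moves by -2.6 kcal/mol between the two. In its class 253 steps are computed alike, median move -2.6 kcal/mol; the middle eight tenths reach from -2.8 kcal/mol to -2.4 kcal/mol: this step lies inside that span. Take what M06-2X/def2-TZVP gives for the barrier of a next step computed alike, add the class's median, and the result estimates the ωB97M-V/def2-TZVP barrier within an allowance of 0.2 kcal/mol: among the steps counted the allowance covered eight of ten or more. Left as it stands, this step's 45.4 kcal/mol at M06-2X/def2-TZVP lies 2.6 kcal/mol from its barrier at ωB97M-V/def2-TZVP; after the median is added the sum, 42.8 kcal/mol, stands 0.0 kcal/mol away, within the allowance. The 253 steps counted include this step.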